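A: Take the step `C[Si](C)(C)/[C:5](=[CH:3]/[CH:8]=[CH:1]/C)[CH3:2]>>C[Si](C)(C)[C:5](/[CH:3]=[CH:8]\[CH2:1]C)=[CH2:2]`. C5 carries the trimethylsilyl group and the methyl carbon C2, and a double bond joins it to C3. At the other end of the chain, C1 carries a methyl group and a double bond joins it to C8.

B: Between which atoms does the hydrogen travel?

A: H2 starts on C2 and ends on C1. So H2-C2 breaks and H2-C1 forms. C2-C5 rises to a double bond and C3-C8 rises to a double bond, while C5-C3 and C8-C1 each drop to a single bond. The trimethylsilyl group stays on C5 and the methyl group stays on C1.

B: What class of step is that?

A: As drawn, from left to right, this step is a [1,5]-sigmatropic hydrogen shift.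

B: Where does the geometry come from?

A: The saddle point and the minima on both sides were optimised at B3LYP-D3(BJ)/def2-SVP in the gas phase. Every other level here is a single point on those geometries. Here the level is B3LYP-D3(BJ)/def2-SVP in the gas phase, energies are told in electronic energy and a barrier is measured from the reactant at its lowest located minimum, save where something else is named.

B: Two questions are open, then. What does each other level do to the barrier, and how high is the barrier at each of them? Take the shifts one at a time. What does B3LYP/6-31G(d) do?

A: Set against B3LYP-D3(BJ)/def2-SVP, B3LYP/6-31G(d)//B3LYP-D3(BJ)/def2-SVP raises the barrier, counted from the reactant at its lowest located minimum, by 2.8 kcal/mol; both barriers are in electronic energy in the gas phase.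

B: And B3LYP/def2-SVP, which shares its basis set with the geometry's level?

A: Set against B3LYP-D3(BJ)/def2-SVP, B3LYP/def2-SVP//B3LYP-D3(BJ)/def2-SVP raises the barrier, counted from the reactant at its lowest located minimum, by 1.4 kcal/mol; both barriers are in electronic energy in the gas phase.

B: What does B3LYP-D3(BJ)/def2-TZVP do, a level that differs from the geometry's own in its basis set alone?

A: Set against B3LYP-D3(BJ)/def2-SVP, B3LYP-D3(BJ)/def2-TZVP//B3LYP-D3(BJ)/def2-SVP raises the barrier, counted from the reactant at its lowest located minimum, by 1.3 kcal/mol; both barriers are in electronic energy in the gas phase.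

B: Next, another functional on that same basis set: what does M06-2X/def2-TZVP do?

A: Set against B3LYP-D3(BJ)/def2-SVP, M06-2X/def2-TZVP//B3LYP-D3(BJ)/def2-SVP raises the barrier, counted from the reactant at its lowest located minimum, by 3.1 kcal/mol; both barriers are in electronic energy in the gas phase.

B: And PBE0-D3(BJ)/def2-SVP, back on the basis set of the geometry's level?

A: Set against B3LYP-D3(BJ)/def2-SVP, PBE0-D3(BJ)/def2-SVP//B3LYP-D3(BJ)/def2-SVP lowers the barrier, counted from the reactant at its lowest located minimum, by 1.7 kcal/mol; both barriers are in electronic energy in the gas phase.

B: Now the barriers themselves, in that same order, with the geometry's own level at the head.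

A: The barrier in electronic energy above the reactant at its lowest located minimum in the gas phase, always with the saddle point and the minima on both sides as optimised at B3LYP-D3(BJ)/def2-SVP, comes to 37.4 kcal/mol at B3LYP-D3(BJ)/def2-SVP, 40.2 kcal/mol at B3LYP/6-31G(d), 38.8 kcal/mol at B3LYP/def2-SVP, 38.7 kcal/mol at B3LYP-D3(BJ)/def2-TZVP, 40.5 kcal/mol at M06-2X/def2-TZVP and 35.7 kcal/mol at PBE0-D3(BJ)/def2-SVP.

B: What about the energy between the two minima, in the same order?

A: The geometry's own level gives a reaction energy of 6.4 kcal/mol at B3LYP-D3(BJ)/def2-SVP in the gas phase, in electronic energy, between the reactant and the product, each at its lowest located minimum. Next comes a reaction energy of 7.8 kcal/mol at B3LYP/6-31G(d)//B3LYP-D3(BJ)/def2-SVP in the gas phase, in electronic energy, between the reactant and the product, each at its lowest located minimum, and then a reaction energy of 8.0 kcal/mol at B3LYP/def2-SVP//B3LYP-D3(BJ)/def2-SVP in the gas phase, in electronic energy, between the reactant and the product, each at its lowest located minimum. The single points on the triple-zeta basis set give a reaction energy of 6.0 kcal/mol at B3LYP-D3(BJ)/def2-TZVP//B3LYP-D3(BJ)/def2-SVP in the gas phase, in electronic energy, between the reactant and the product, each at its lowest located minimum and a reaction energy of 5.3 kcal/mol at M06-2X/def2-TZVP//B3LYP-D3(BJ)/def2-SVP in the gas phase, in electronic energy, between the reactant and the product, each at its lowest located minimum. The series closes with a reaction energy of 6.6 kcal/mol at PBE0-D3(BJ)/def2-SVP//B3LYP-D3(BJ)/def2-SVP in the gas phase, in electronic energy, between the reactant and the product, each at its lowest located minimum.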